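`C[C:8]#[N+:7][S-:9].C[C:6](C)=[CH:5]c1ncco1`

One swap between the two reactions: the group on C8 is methyl in `C[C:8]#[N+:7][S-:9]` and cyanomethyl in `N#CC[C:8]#[N+:7][S-:9]`. Put another way, a hydrogen of that methyl group gives way to a cyano group, and the cyano group stands one atom out from C8, on the carbon joined to it. Everything else is shared, including the partner `C[C:6](C)=[CH:5]c1ncco1`. C6 with its two methyl groups and C5 with its hydrogen and its ring are the same in both reactions.

Now the reacting atoms. C8 carries a triple bond to N7 as drawn, N7 has the formal plus and S9 the formal minus. C8-C6 forms and S9-C5 forms. The varied group therefore sits directly on an atom that gains a bond, while S9 lies at the other end of the chain. Each product holds a new five-membered ring, as in `CC1=NS[C@H](c2ncco2)C1(C)C`.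

Open questions for later me. What does the swap do to the barrier? How far has each new bond come at the transition state? What does the charge on C8 do? Where does the step end?

Convention for these notes: energies are given in electronic energy at ωB97M-V/def2-TZVP//B3LYP-D3(BJ)/def2-SVP in the gas phase, unless something else is named, and a barrier is counted from the separated molecules. For the barrier itself, from the cyanomethyl member to the methyl member the barrier in electronic energy above the separated molecules at ωB97M-V/def2-TZVP//B3LYP-D3(BJ)/def2-SVP in the gas phase goes up by 4.2 kcal/mol, from 9.1 kcal/mol to 13.3 kcal/mol.

On to the transition states, with one more convention: by bond order is meant the Wiberg bond order in the IAO basis, by charge the IAO charge, at B3LYP-D3(BJ)/def2-SVP. As for position on the path, the transition state is early in both members.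

The bond to ask about now is C8-C6, on the atom that carries the group; then S9-C5, at the other end. How far has each come in the two members? The two members are about the same in the share of its change in bond order that C8-C6 has made, the share of its change in bond order that S9-C5 has made, the charge on S9, the charge on C6 and the charge on C5, all at the transition state.

That leaves C8 itself, where the group is attached. The charge on C8 at the transition state of the cyanomethyl member, 0.09 e, is more negative than that at the transition state of the methyl member, 0.12 e.

Next, the end of the step. In the drawn products C6-C5 drops to a single bond and C8-N7 is a double bond. For the two reactions as a whole, the reaction energy in electronic energy between the separate, relaxed molecules of the two sides at ωB97M-V/def2-TZVP//B3LYP-D3(BJ)/def2-SVP in the gas phase for the methyl member, -44.6 kcal/mol, is higher than that for the cyanomethyl member, -54.2 kcal/mol.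

As a final check on how far all this hangs on the method, the barrier in electronic energy above the separated molecules at B3LYP-D3(BJ)/def2-SVP in the gas phase for the cyanomethyl member, 3.4 kcal/mol, is lower than that for the methyl member, 7.8 kcal/mol.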